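What do the two structures share, and where do they differ? The methyl member is `C[C:2](=O)[C:4](C)(N)N[CH:9]=[O:5]`, the hydrogen member `C[C:4](N)(N[CH:9]=[O:5])[CH:2]=O`. In both, C4 is a quaternary carbon that bears a methyl group, an amino group, the nitrogen of a formamide and the carbonyl carbon C2. The formamide holds C9 and its oxygen O5. The one group that varies stands on C2: a methyl group in one member, a hydrogen in the other.

Which bonds change? C4-C2 breaks and C2-O5 forms, while C4-C9 forms and closes a three-membered ring with the nitrogen. The products are `C[C:2](=O)[O:5][CH:9]1N[C:4]1(C)N` and `C[C:4]1(N)N[CH:9]1[O:5][CH:2]=O`. The four reacting atoms C2, C4, C9 and O5 make up a ring at the saddle point. The varied group thus sits directly on an atom that gives up one bond and receives another.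

What would one expect from the structures alone? The forecaster reasoned that a methyl group on C2 would push electron density into the carbonyl group and make C2 less ready to accept the lone pair of O5. The forecaster also argued that the methyl group would take up room around a C2 pictured as bridging C4 and O5, and that no developing charge on C2 would repay this cost. The hydrogen member was therefore expected to have the lower barrier, by a clear margin.

How high are the two barriers? A word on conventions is needed here: energies are given in electronic energy at B3LYP-D3/TZVP in the gas phase, unless something else is named, and a barrier is counted from the reactant as the data set optimised it on its own. The energies are the RGD1 data set's own, at B3LYP-D3/TZVP; the set assigned each saddle point to its reaction with a trained classifier and reports no path followed from any of them at a DFT level; bond orders and charges are ours, at B3LYP-D3(BJ)/def2-SVP on the data set's geometries. On which member lies below: the blind forecast that the hydrogen member would have the lower barrier holds: the barrier in electronic energy at B3LYP-D3/TZVP in the gas phase (above the reactant as the data set optimised it on its own) for the methyl member, 94.9 kcal/mol, is higher than that for the hydrogen member, 88.0 kcal/mol. The calculation gives the difference directly: the barrier in electronic energy at B3LYP-D3/TZVP in the gas phase (above the reactant as the data set optimised it on its own) of the methyl member lies 6.9 kcal/mol above that of the hydrogen member. On the size of that gap: the blind forecast of 2.5 kcal/mol for the gap by which the hydrogen member would lie below the other, both barriers taken in electronic energy at B3LYP-D3/TZVP in the gas phase (above the reactant as the data set optimised it on its own), came out 4.4 kcal/mol too small.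

Where do the two steps come out in energy? The calculation finds that the reaction energy in electronic energy at B3LYP-D3/TZVP in the gas phase (between the molecules of the two sides, each as the data set optimised it on its own) for the methyl member, 27.5 kcal/mol, is higher than that for the hydrogen member, 24.9 kcal/mol.

How far have the bonds come at each saddle point? Here by bond order is meant the Wiberg bond order in the IAO basis, at B3LYP-D3(BJ)/def2-SVP on the data set's geometries. The calculation finds that the transition state is central in both members, and that the two members are about the same in the C4-C9 distance, the share of its change in bond order that C4-C9 has made, the share of its change in bond order that C2-O5 has made and the share of its change in bond order that C4-C2 has made, all at the transition state. Within the methyl member, C4-C2 is further along than C2-O5 at the transition state of the methyl member, and at the transition state of the methyl member, C4-C2 is further along than C4-C9. For the other member, at the transition state of the hydrogen member, C2-O5 is less advanced than C4-C2.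

What differs, then, at the two bonds of C2? For the new bond to oxygen the calculation gives that C2-O5 at the transition state of the hydrogen member, 1.78 Å, is shorter than that bond at the transition state of the methyl member, 1.82 Å. For the bond that C2 gives up it gives that C4-C2 at the transition state of the hydrogen member, 2.10 Å, is shorter than that bond at the transition state of the methyl member, 2.21 Å.

Which C4-C2 distance goes with the lower barrier?

In this pair the lower barrier in electronic energy at B3LYP-D3/TZVP in the gas phase goes with the shorter C4-C2 distance at the transition state.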